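Question: for the loss of dihydrogen from `C[C@H]1[C@@H](O)[C@H]1O`, how does the computed barrier depend on the level at which the energy is evaluated?

Answer. The bonds are named by the labels in `C[C@@H]1[C@H](O)[C@@H:1]1[OH:5]>>C[C@@H]1[C@H](O)[C:1]1=[O:5].[H][H]`. Two bonds break: C1-H1 breaks and O5-H5 breaks. One bond forms: H1-H5 is the new bond of the dihydrogen molecule `[H][H]`. The bond C1-O5 rises to a double bond, and the organic product is `C[C@H]1[C:1](=[O:5])[C@H]1O`. In the reactant C1 is a member of a three-membered carbon ring and carries both H1 and the hydroxyl oxygen O5, while H5 is the hydrogen on O5. The two departing hydrogens therefore stand on neighbouring atoms. The other two ring carbons, one with a methyl group and one with a second hydroxyl group, keep all their bonds as drawn.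

At the saddle point the reacting atoms C1, H1, H5 and O5 form a ring of four atoms. This saddle point and the minima on both sides of it were optimised at B3LYP-D3(BJ)/def2-SVP in the gas phase. Every other level named below enters as a single-point energy on those same structures.

Three things are open. What does the dispersion term do to the height of this barrier? What does each of the two levels with the triple-zeta basis set do to it? And how high is the barrier at each level?

A convention is needed for the energies: what follows is electronic energy at B3LYP-D3(BJ)/def2-SVP in the gas phase wherever nothing else is named, with each barrier counted from the minimum at the reactant end of the path.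

The shifts are taken in the order of the level names, starting with the dispersion term. For this saddle point, at B3LYP-D3(BJ)/def2-SVP, in electronic energy, the D3(BJ) dispersion term moves the barrier, counted from the minimum at the reactant end of the path, by 0.2 kcal/mol, which counts as about the same. Next in the order stands the Minnesota level: set against B3LYP-D3(BJ)/def2-SVP, M06-2X/def2-TZVP//B3LYP-D3(BJ)/def2-SVP raises the barrier, counted from the minimum at the reactant end of the path, by 3.6 kcal/mol, both in electronic energy in the gas phase. The range-separated level closes the list of shifts: set against B3LYP-D3(BJ)/def2-SVP, ωB97M-V/def2-TZVP//B3LYP-D3(BJ)/def2-SVP raises the barrier, counted from the minimum at the reactant end of the path, by 2.0 kcal/mol, both in electronic energy in the gas phase.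

Now the barriers themselves, in the same order. For the four-atom ring at the saddle point, with the saddle point and the minima on both sides kept as optimised at B3LYP-D3(BJ)/def2-SVP, the barrier in electronic energy above the minimum at the reactant end of the path in the gas phase comes to 91.9 kcal/mol at B3LYP-D3(BJ)/def2-SVP, 92.1 kcal/mol at B3LYP/def2-SVP, 95.5 kcal/mol at M06-2X/def2-TZVP and 93.9 kcal/mol at ωB97M-V/def2-TZVP.

The reaction energies, from `C[C@H]1[C@@H](O)[C@H]1O` to `C[C@H]1C(=O)[C@H]1O` and `[H][H]`, belong in a paragraph of their own. The geometry's own level yields a reaction energy of 35.3 kcal/mol in electronic energy between the minima at the two ends of the path at B3LYP-D3(BJ)/def2-SVP in the gas phase. Leaving out the dispersion term, one obtains a reaction energy of 34.4 kcal/mol in electronic energy between the minima at the two ends of the path at B3LYP/def2-SVP//B3LYP-D3(BJ)/def2-SVP in the gas phase. The third entry is a reaction energy of 38.4 kcal/mol in electronic energy between the minima at the two ends of the path at M06-2X/def2-TZVP//B3LYP-D3(BJ)/def2-SVP in the gas phase. The fourth entry is a reaction energy of 36.7 kcal/mol in electronic energy between the minima at the two ends of the path at ωB97M-V/def2-TZVP//B3LYP-D3(BJ)/def2-SVP in the gas phase.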